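`C/[CH:3]=[S+:5]/[O-:4].CO[C:7]#[CH:8]`

Let us start with the ring of five atoms that we draw on the board: C3, S5, O4, C8 and C7. The molecule `C/[CH:3]=[S+:5]/[O-:4]` brings the chain C3, S5, O4, and `[CH:8]#[C:7]OC` brings C7 and C8, the two carbons of its triple bond. The methyl group stays on C3 and the methoxy group stays on C7. C3-C7 and O4-C8 are the two new bonds, and they close the ring of `CO[C:7]1=[CH:8][O:4][S:5][C@@H:3]1C`. C3-S5 drops to a single bond, and the triple bond between C7 and C8 ends as a double bond.

One saddle point joins these two molecules. How high is it, and which number do we write under the arrow? Which kind of energy do we mean, and which method? We begin with one convention: energies are given in electronic energy at ωB97M-V/def2-TZVP//B3LYP-D3(BJ)/def2-SVP in the gas phase, unless something else is named, and a barrier is counted from the separated molecules. On that footing, the calculation gives a 21.1 kcal/mol barrier in electronic energy above the separated molecules at ωB97M-V/def2-TZVP//B3LYP-D3(BJ)/def2-SVP in the gas phase.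

Now we walk through the kinds of energy, one at a time. With zero-point energy included, we write a 22.2 kcal/mol barrier in electronic energy with zero-point energy above the separated molecules at ωB97M-V/def2-TZVP//B3LYP-D3(BJ)/def2-SVP in the gas phase. The enthalpy of activation is the heat content of the saddle point minus that of the separated molecules. For this step we have a 21.5 kcal/mol barrier in enthalpy above the separated molecules at ωB97M-V/def2-TZVP//B3LYP-D3(BJ)/def2-SVP in the gas phase. Free energy comes next, and the board gets a 34.5 kcal/mol barrier in free energy (harmonic, 1 atm) above the separated molecules at ωB97M-V/def2-TZVP//B3LYP-D3(BJ)/def2-SVP in the gas phase. Treating the low modes separately, we note a 34.7 kcal/mol barrier in free energy (low modes after Grimme, 1 atm) above the separated molecules at ωB97M-V/def2-TZVP//B3LYP-D3(BJ)/def2-SVP in the gas phase. Then we turn to the standard state, where the entry is a 32.6 kcal/mol barrier in free energy (harmonic, 1 M) above the separated molecules at ωB97M-V/def2-TZVP//B3LYP-D3(BJ)/def2-SVP in the gas phase. With the Grimme treatment on that standard state, we have a 32.8 kcal/mol barrier in free energy (low modes after Grimme, 1 M) above the separated molecules at ωB97M-V/def2-TZVP//B3LYP-D3(BJ)/def2-SVP in the gas phase.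

The geometries stay as they are for our next question. Side by side, the barrier in electronic energy above the separated molecules in the gas phase, always with the saddle point and the minima on both sides as optimised at B3LYP-D3(BJ)/def2-SVP, comes to 10.8 kcal/mol at B3LYP-D3(BJ)/def2-SVP, 18.4 kcal/mol at ωB97X-D/6-311+G(d,p), 15.9 kcal/mol at ωB97X-D/def2-SVP, 23.7 kcal/mol at ωB97X-D/def2-TZVP and 21.1 kcal/mol at ωB97M-V/def2-TZVP. Three of these entries can also be read as differences. Going from B3LYP-D3(BJ)/def2-SVP to ωB97X-D/def2-SVP//B3LYP-D3(BJ)/def2-SVP, in electronic energy in the gas phase, raises the barrier, counted from the separated molecules, by 5.0 kcal/mol. Likewise, going from B3LYP-D3(BJ)/def2-SVP to ωB97X-D/6-311+G(d,p)//B3LYP-D3(BJ)/def2-SVP, in electronic energy in the gas phase, raises the barrier, counted from the separated molecules, by 7.6 kcal/mol. Finally, going from B3LYP-D3(BJ)/def2-SVP to ωB97X-D/def2-TZVP//B3LYP-D3(BJ)/def2-SVP, in electronic energy in the gas phase, raises the barrier, counted from the separated molecules, by 12.9 kcal/mol.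

The surrounding medium is the last thing on our board. Going from the gas phase to a conductor-like polarizable continuum model of toluene at B3LYP-D3(BJ)/def2-SVP, in electronic energy, raises the barrier, counted from the separated molecules, by 2.0 kcal/mol, and going from the gas phase to the SMD (solvation model based on density) continuum model of toluene at B3LYP-D3(BJ)/def2-SVP, in electronic energy, raises the barrier, counted from the separated molecules, by 1.3 kcal/mol. Likewise, going from the gas phase to a conductor-like polarizable continuum model of acetonitrile at B3LYP-D3(BJ)/def2-SVP, in electronic energy, raises the barrier, counted from the separated molecules, by 3.7 kcal/mol, and going from the gas phase to the SMD (solvation model based on density) continuum model of acetonitrile at B3LYP-D3(BJ)/def2-SVP, in electronic energy, raises the barrier, counted from the separated molecules, by 2.8 kcal/mol.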